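On the board we have an open chain: a methyl ketone joined directly to a second ketone, then a methylene group, then a primary amide.

`C[C:9](=O)[C:7](=O)C[C:2](=O)[NH2:5]>>O=[C:7]1C[C:2]1=O.C[C:9](=O)[NH2:5]`

Across the arrow stand a three-membered ring carrying two carbonyl groups, and acetamide. C7-C2 and C9-N5 form; C7-C9 and C2-N5 break, the four reacting atoms making a ring of four at the transition state. In the calculation, where the path ends, the product molecules lie side by side in one complex.

Reactant end of the path, transition state, product end: in that order, the Wiberg orders (IAO basis, at B3LYP-D3(BJ)/def2-SVP) of the bonds that change: C7-C2 0.01, 0.55, 0.93; C9-N5 0.00, 0.79, 1.26; C7-C9 0.91, 0.18, 0.00; C2-N5 1.24, 0.72, 0.00.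

C7-C9 is the bond between the two neighbouring ketone carbons, and C2-N5 is the amide bond of the chain. For these two, at the transition state C7-C9, which breaks, has gone through 80% of its change in bond order, the most among the bonds that form or break, and C2-N5, which breaks, through 42%, the least. The synchronicity at the transition state is 0.88: it is counted over the bonds that form or break (C7-C2, C9-N5, C7-C9 and C2-N5), and 1 would mean that all of them have gone through the same share of their change in bond order.

The IAO charges on the labelled atoms, at B3LYP-D3(BJ)/def2-SVP, in e, again at the reactant end of the path, the transition state and the product end: C7 0.33, 0.23, 0.34; C9 0.35, 0.41, 0.45; N5 -0.49, -0.31, -0.46; C2 0.44, 0.35, 0.34.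

N5 is the nitrogen of the amino group, attached to the amide carbonyl carbon C2 on the left of the arrow and to the acetyl carbon C9 on the right. Along the computed path, on the way to the transition state N5 has become more positive by 0.18 e: the largest such shift among the labelled atoms. Summed without regard to sign, the charge on the labelled atoms is smaller at the transition state than at either end of the path.

Two of the changing bonds end at N5, the one it gives up to C2 and the one it makes to C9. Added up over the changing bonds that end at one atom, the Wiberg orders at the reactant end of the path, at the transition state and at the product end come to: N5 (C9-N5 and C2-N5): 1.24, 1.51, 1.26, highest at the transition state.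

For this exchange of the amino group between two carbonyl carbons, with the small ring closing in the same step, we find a 93.7 kcal/mol barrier in electronic energy above the minimum at the reactant end of the path at ωB97M-V/def2-TZVP//B3LYP-D3(BJ)/def2-SVP in the gas phase.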